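In `C=C=[CH:3][CH:8](N)[C-:2]=[NH2+:9]>>C=C=[CH:3]/[C:2]([NH2:9])=[CH:8]/N` the bond to be made is C2-C3 and the bond to be broken is C8-C3. A carbon-carbon bond forms, a carbon-carbon bond breaks, a carbon-carbon single bond becomes a double bond and a carbon-nitrogen double bond becomes a single bond: this pattern the step shares with the other members of its class, steps that start from one molecule, all from a public data set, all recomputed at one level. For the class it counts which bonds change and which of them share an atom, nothing else in the molecule; no member has more than 9 non-hydrogen atoms. The reactant is an open chain of five carbon atoms that carries two nitrogen atoms. One end of the chain is an allene unit, and the terminal carbon of that unit on the inner side, C3, bears one hydrogen and is joined to C8. C8 is a saturated carbon that bears one hydrogen and an amino group and links C3 to C2. C2 has a formal negative charge and carries no hydrogen. It is doubly bonded to N9, which bears two hydrogens and a formal positive charge. In the step, C3 exchanges C8 for C2 as its bonding partner. At the saddle point, C2, C3 and C8 form a three-membered ring, and N9 lies outside it. The product carries no formal charges. New in it are the C2-C3 bond and the double bond between C2 and C8. C2 now bears the allene unit through C3, and N9 is an amino group on C2. C8 now bears a hydrogen and its amino group at the other end of the double bond, with C3 and that amino group on opposite sides. The two barriers are taken from the minimum at the reactant end of the path; one level serves throughout, B3LYP-D3(BJ)/def2-SVP in the gas phase, for geometries and harmonic frequencies too; in this class one molecule passes through the saddle point. The zero-point energy is the vibrational energy left at absolute zero; the saddle point's share less the starting point's is added to the electronic barrier. The electronic barrier of this step, 24.4 kcal/mol, becomes 22.3 kcal/mol with zero-point energy: the correction amounts to -2.1 kcal/mol. In the 114 steps counted for this class the median correction is -1.7 kcal/mol, four in five from -2.2 kcal/mol to -1.3 kcal/mol; this step's correction lies inside that range. To estimate a further step of this class, take 1.7 kcal/mol off its electronic barrier and expect to be within 0.5 kcal/mol, as for at least four in five counted steps. For this step the median correction gives 22.7 kcal/mol, the computed barrier 22.3 kcal/mol: a gap of 0.4 kcal/mol, inside the margin.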